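Start with the drawing, the way anyone at the bench reads a pair of reagents. The furan `Br[c:4]1[cH:5][cH:1]o[cH:9]1` carries its bromine on C4. Next to C4 stands C9, which is also bonded to the ring oxygen. C1 is bonded to that same oxygen and to C5, and it has no direct link to the carbon bearing the bromine. The aldehyde `c1csc([CH:7]=[O:2])c1` carries a thiophene ring on its carbonyl carbon C7, and O2 is the carbonyl oxygen.

The two ends of the furan, C1 and C9, can take the carbonyl across them in two orientations. In the meta orientation C9-C7 forms and C1-O2 forms. In the para orientation C1-C7 forms and C9-O2 forms. Either way the reacting atoms form a ring of six atoms at the transition state, C7-O2 drops to a single bond and C4-C5 rises to a double bond. Each orientation also comes under two names, exo and endo, with the same bonds made under both, which gives four paths from one pair of reagents. The exo meta path runs `Br[c:4]1[cH:5][cH:1]o[cH:9]1.c1csc([CH:7]=[O:2])c1>>Br[C:4]1=[CH:5][C@@H:1]2O[C@H:9]1[C@@H:7](c1cccs1)[O:2]2`, and the exo para path runs `Br[c:4]1[cH:5][cH:1]o[cH:9]1.c1csc([CH:7]=[O:2])c1>>Br[C:4]1=[CH:5][C@H:1]2O[C@@H:9]1[O:2][C@@H:7]2c1cccs1`.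

The forecaster reasoned that C7 would be the electrophilic end of the carbonyl. It reasoned that C7 should bond best to the richer end of the furan. The forecaster thought that the lone pairs of the bromine would feed the neighbouring C9 more than the distant C1. That should favour the meta pairing of C9 with C7 and of C1 with O2. The para pairing would join C7 to the less activated C1 and should carry an electronic penalty. The forecaster argued that the exo meta path would keep the thienyl group away from the bromine. It judged that the endo meta path would push that group closer to the bromine. The forecaster expected that the same exo preference would carry over to the para orientation in smaller measure.

The level is ωB97M-V/def2-TZVP//B3LYP-D3(BJ)/def2-SVP in the gas phase and the energies are given in electronic energy, unless something else is named; a barrier is counted from the separated molecules. The blind forecast that the barriers would rise in the order the exo meta path, the endo meta path, the exo para path and the endo para path does not hold: in rising order of the barrier in electronic energy above the separated molecules at ωB97M-V/def2-TZVP//B3LYP-D3(BJ)/def2-SVP in the gas phase: the endo meta path, 25.1 kcal/mol; the exo meta path, 26.3 kcal/mol, and the endo para path, 26.5 kcal/mol, about the same; the exo para path, 27.8 kcal/mol.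

Now the four transition states, one at a time, with the two new bonds followed on each path, and bond orders are Wiberg bond orders in the IAO basis, at B3LYP-D3(BJ)/def2-SVP. The optimised structure of the exo meta path has lengths of 1.89 Å for C9-C7 and 1.95 Å for C1-O2 at the transition state of the exo meta path. C9-C7 has made 63% of its change in bond order, and C1-O2 has made 45% of its change in bond order.

The exo para path pairs the atoms the other way, and its structure has lengths of 1.94 Å for C1-C7 and 1.90 Å for C9-O2 at the transition state of the exo para path. C1-C7 has made 60% of its change in bond order, and C9-O2 has made 48% of its change in bond order.

The endo meta path makes the same two bonds as the exo meta path, and here the structure has lengths of 1.92 Å for C9-C7 and 1.92 Å for C1-O2 at the transition state of the endo meta path. C9-C7 has made 61% of its change in bond order, and C1-O2 has made 46% of its change in bond order.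

The endo para path completes the set with lengths of 1.95 Å for C1-C7 and 1.89 Å for C9-O2 at the transition state of the endo para path. C1-C7 has made 58% of its change in bond order, and C9-O2 has made 48% of its change in bond order.

Read side by side, the transition state is central in all four paths.

Turning to the energies of the four paths, the calculation finds a range of 2.7 kcal/mol between the lowest and the highest value of the barrier in electronic energy above the separated molecules at ωB97M-V/def2-TZVP//B3LYP-D3(BJ)/def2-SVP in the gas phase in the series. Set the two meta paths next to each other first: the barrier in electronic energy above the separated molecules at ωB97M-V/def2-TZVP//B3LYP-D3(BJ)/def2-SVP in the gas phase of the endo meta path lies 1.2 kcal/mol below that of the exo meta path. The endo meta path is favoured over the exo meta path, of the paths computed. Keeping the endo name and changing the orientation, the barrier in electronic energy above the separated molecules at ωB97M-V/def2-TZVP//B3LYP-D3(BJ)/def2-SVP in the gas phase of the endo para path lies 1.4 kcal/mol above that of the endo meta path. The pair that differs in both name and orientation comes next, and the barrier in electronic energy above the separated molecules at ωB97M-V/def2-TZVP//B3LYP-D3(BJ)/def2-SVP in the gas phase of the endo meta path lies 2.7 kcal/mol below that of the exo para path.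

The exo and endo meta paths also carry a second pair of values, a 25.7 kcal/mol barrier in electronic energy above the separated molecules at B3LYP-D3(BJ)/def2-SVP in the gas phase on the exo meta path and a 24.1 kcal/mol barrier in electronic energy above the separated molecules at B3LYP-D3(BJ)/def2-SVP in the gas phase on the endo meta path. The para paths carry theirs as well, a 27.3 kcal/mol barrier in electronic energy above the separated molecules at B3LYP-D3(BJ)/def2-SVP in the gas phase on the exo para path and a 25.9 kcal/mol barrier in electronic energy above the separated molecules at B3LYP-D3(BJ)/def2-SVP in the gas phase on the endo para path.

What remains for a chemist is the balance between the reagents and the bicyclic products. In rising order of the reaction energy in electronic energy between the separate, relaxed molecules of the two sides at ωB97M-V/def2-TZVP//B3LYP-D3(BJ)/def2-SVP in the gas phase: the endo meta path, 2.8 kcal/mol, and the endo para path, 3.1 kcal/mol, and the exo meta path, 3.1 kcal/mol, and the exo para path, 3.3 kcal/mol, about the same.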